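Look at the reactant `C[N:1]([N:8]=[C:2]=N)[NH:7]O` beside the product `[H]/N=[C:2](\[N:8]=[N:1]\C)[NH:7]O`, and begin where the forecaster began. The forecaster pictured N7 sliding across the fragment made of N1, N8 and C2. It reasoned that the lone pair on N7 should act as the nucleophile toward the cumulated carbon. The forecaster judged C2 to be a good acceptor, since its two double bonds could give way to a delocalised amidine.

What can you read off the drawings yourself? In the reactant N7 carries a hydroxyl group and is bonded to N1, the nitrogen that bears the methyl group. In the product N7 sits on C2. So N7-N1 breaks and N7-C2 forms. The bond N8-N1, drawn single in the reactant, rises to a double bond, and C2-N8 drops to a single bond. The reacting atoms N1, N8, C2 and N7 make a ring of four atoms at the transition state.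

How high did the forecaster put the barrier? The forecaster thought the breaking nitrogen-nitrogen bond should be weak, and it reasoned that the neighbouring lone pairs and the oxygen on N7 would weaken it further. It expected the new azo bond to reward the cleavage. Against that, the forecaster argued that a shift through four centres would be geometrically demanding, so it expected a barrier of middling height. And the position of the transition state? The forecaster reasoned that bond making and bond breaking should be coupled, so it expected a central transition state. It expected the forming bond to be long there, and it expected the breaking bond to be stretched beyond its normal length.

Now to the calculation, and you begin with geometry. The saddle point shows 1.83 Å for N7-N1 and 1.53 Å for N7-C2 at the transition state. Before you read bond orders you need their definition: the charges are IAO charges and the bond orders are of Wiberg's kind, in the IAO basis, at B3LYP-D3(BJ)/def2-SVP on the data set's geometries. For the ring, the calculation gives N7-N1 with a bond order of 0.61 at the transition state and N7-C2 with a bond order of 0.82. The two other ring bonds come out as C2-N8 with a bond order of 1.35 and N8-N1 with a bond order of 1.17. On how far each has changed: N7-N1 has made 45% of its change in bond order, and N7-C2 has made 78% of its change in bond order. Put as one figure for the pair, on average the two forming and breaking bonds stand at 61% of their change in bond order. Where does the charge sit? The calculation gives N7 with a charge of -0.02 e, C2 with a charge of 0.32 e and N1 with a charge of -0.03 e.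

Next you need energies, and with them a convention: the level is B3LYP-D3/TZVP in the gas phase and the energies are given in electronic energy, unless something else is named; a barrier is counted from the reactant as the data set optimised it on its own. The saddle point and the energies, at B3LYP-D3/TZVP, come from the RGD1 data set, which assigned the saddle point to this reaction with a trained classifier and reports no path followed from it at a DFT level; ours, on the data set's geometries, are the bond orders and charges, at B3LYP-D3(BJ)/def2-SVP. The data set lists this step in the opposite direction: the side told here as the reactant is the one that it lists as the product, and the barrier told here is counted from the data set's own energies of the saddle point and of that side. For the step as told to you, the calculation gives a barrier in electronic energy at B3LYP-D3/TZVP in the gas phase (above the reactant as the data set optimised it on its own) that comes to 49.3 kcal/mol. Between the two sides it gives a reaction energy of -20.7 kcal/mol in electronic energy at B3LYP-D3/TZVP in the gas phase (between the molecules of the two sides, each as the data set optimised it on its own). For the way back it gives a reverse barrier of 70.0 kcal/mol in electronic energy at B3LYP-D3/TZVP in the gas phase (above the product as the data set optimised it on its own).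

What became of each item? On the breaking bond: the blind forecast of 1.85 Å for N7-N1 at the transition state came out 0.02 Å too long, which counts as a hit. On the forming bond: the forecast of 1.95 Å for N7-C2 came out 0.42 Å too long. On the position of the saddle point: the blind forecast that the transition state would be central does not hold: this is a late transition state. On the barrier: the blind forecast of 31.0 kcal/mol for the barrier in electronic energy at B3LYP-D3/TZVP in the gas phase (above the reactant as the data set optimised it on its own) came out 18.3 kcal/mol too low.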